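Student: What happens, bond by bond, when this cyclopentenone gives off carbon monoxide, and how high is the climb?

Tutor: Let us read the drawing before anything else. The reactant `Brc1ccc([C:7]2=[CH:6][CH2:5][C:2](=[O:9])[CH2:1]2)cc1` is a five-membered ring. The carbonyl carbon C2 carries the oxygen O9 and sits between two methylene groups, C1 and C5. On the other side of the ring lies the double bond between C6 and C7. The bromophenyl group stands on C7, and C7 is the neighbour of C1; C5 is attached to C6, which bears only a hydrogen. The products are carbon monoxide, `[O+:9]#[C-:2]`, and the open-chain diene `Brc1ccc([C:7]([CH:6]=[CH2:5])=[CH2:1])cc1`. To get there, C5-C2 breaks and C1-C2 breaks. In the chain that remains, C5-C6 rises to a double bond, C7-C1 rises to a double bond, and C6-C7 drops to a single bond; in the departing carbon monoxide, C2-O9 rises to a triple bond.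

Somebody who saw only these structures made a forecast. The forecaster reasoned that carbon monoxide would leave in a single event through one transition state, with no intermediate on the way. It reasoned that the cost should be large because two carbon-carbon bonds are cleaved at once, and that the gain from the diene and from carbon monoxide would be recovered only late. From this the forecaster concluded that the transition state would lie past the midpoint. On the sequence, the forecaster mistakenly argued that density developing at C1 would extend into the aryl ring, whereas at C5 it would have only the ring alkene to lean on; in fact it is density at C5, not at C1, that can reach the aryl ring through the alkene. From that mistaken premise the forecaster expected C1-C2 to be the cheaper bond to cleave and to run ahead of C5-C2.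

Now we walk along the computed path. Two conventions come before the numbers: what follows is electronic energy at B3LYP-D3(BJ)/def2-SVP in the gas phase wherever nothing else is named, with each barrier counted from the minimum at the reactant end of the path, and the charges are IAO charges and the bond orders are of Wiberg's kind, in the IAO basis.

Keep your eye on the two bonds that hold C2 in the ring. In the calculation, at 25% of the stretch of the path in which the bonds change the electronic energy at B3LYP-D3(BJ)/def2-SVP in the gas phase is 38.7 kcal/mol above the minimum at the reactant end of the path, with C5-C2 at 1.89 Å (bond order 0.73), C1-C2 at 1.77 Å (0.79).

Where is the top? The transition state lies at 52% of the stretch of the path in which the bonds change. The summit of the path corresponds to a barrier in electronic energy above the minimum at the reactant end of the path at B3LYP-D3(BJ)/def2-SVP in the gas phase that comes to 54.4 kcal/mol. A single-point energy on the same geometries yields a barrier in electronic energy above the minimum at the reactant end of the path at ωB97M-V/def2-TZVP//B3LYP-D3(BJ)/def2-SVP in the gas phase that comes to 56.1 kcal/mol. As for the height, the blind forecast of 46.0 kcal/mol for the barrier in electronic energy above the minimum at the reactant end of the path at B3LYP-D3(BJ)/def2-SVP in the gas phase came out 8.4 kcal/mol too low. On the location of the saddle point: the blind forecast that the transition state would be late does not hold: judged by how far the bond changes have come, the transition state is central.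

Next, look at the same two bonds on the product side of the summit, where carbon monoxide is moving away from the chain. There, at 75% of the stretch of the path in which the bonds change the electronic energy at B3LYP-D3(BJ)/def2-SVP in the gas phase is 47.7 kcal/mol above the minimum at the reactant end of the path, with C5-C2 at 2.44 Å (bond order 0.14), C1-C2 at 2.35 Å (0.17).

How many stages does the whole journey have? The blind forecast that the path would run in one stage holds: the path has a single stage.

What remains is your question about the sequence of the two cleavages. For each bond the path has a mark of its own: C5-C2 reaches half of its change at 44% of the stretch of the path in which the bonds change, and C1-C2 reaches half of its change at 48% of that stretch. The blind forecast that C1-C2 would change before C5-C2 along the path has the numbers leaning against it: they put C5-C2 ahead, though not by enough on every measure for a firm call.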